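Start with what sits on the reacting carbons. The diene `[CH2:7]=[CH:3]/[CH:2]=[CH:1]/F` carries a fluorine on its terminus C1, while the other terminus, C7, is a plain methylene end. In the alkene partner `O=C/[CH:4]=[CH:8]/Cl` the aldehyde group hangs on C4 and a chlorine on C8. Two new bonds close the ring: C1-C4 forms and C7-C8 forms. C3-C2 rises to a double bond, while C1-C2, C3-C7 and C4-C8 drop to single bonds. The product `O=C[C@H]1[C@H](F)C=CC[C@@H]1Cl` is a six-membered ring with fluorine, aldehyde and chlorine on three neighbouring saturated carbons. The path treated here is the exo one, with the enal s-cis.

The forecaster reasoned that the aldehyde group makes the alkene partner hungry for electrons and so drives the pairing. It thought that the chlorine would neither help nor hurt the barrier. The fluorine was expected to pull density out of the diene and push the barrier up slightly. For the reaction energy, the forecaster argued that trading two pi bonds for two sigma bonds should release plenty of energy, and it thought that moving fluorine from a vinylic to a saturated carbon would cost a little of that.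

Before any energy, the convention: what follows is electronic energy at ωB97M-V/def2-TZVP on geometries from B3LYP-D3(BJ)/def2-SVP in the gas phase wherever nothing else is named, with each barrier counted from the separated molecules. For this saddle point the calculation finds an 18.1 kcal/mol barrier in electronic energy above the separated molecules at ωB97M-V/def2-TZVP//B3LYP-D3(BJ)/def2-SVP in the gas phase. The blind forecast of 21.0 kcal/mol for the barrier in electronic energy above the separated molecules at ωB97M-V/def2-TZVP//B3LYP-D3(BJ)/def2-SVP in the gas phase was 2.9 kcal/mol too high. Across the whole step there is a reaction energy in electronic energy between the separate, relaxed molecules of the two sides at ωB97M-V/def2-TZVP//B3LYP-D3(BJ)/def2-SVP in the gas phase that comes to -46.5 kcal/mol. On that quantity, the blind forecast of -34.0 kcal/mol for the reaction energy in electronic energy between the separate, relaxed molecules of the two sides at ωB97M-V/def2-TZVP//B3LYP-D3(BJ)/def2-SVP in the gas phase was 12.5 kcal/mol too high.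

The same saddle point can be quoted in other kinds of energy. Zero-point energy is the vibrational energy that a molecule keeps even in its lowest state. With it included, one gets a 20.0 kcal/mol barrier in electronic energy with zero-point energy above the separated molecules at ωB97M-V/def2-TZVP//B3LYP-D3(BJ)/def2-SVP in the gas phase. The enthalpy version is a 19.1 kcal/mol barrier in enthalpy above the separated molecules at ωB97M-V/def2-TZVP//B3LYP-D3(BJ)/def2-SVP in the gas phase. Moving on to free energy, the computed value is a 33.2 kcal/mol barrier in free energy (harmonic, 1 atm) above the separated molecules at ωB97M-V/def2-TZVP//B3LYP-D3(BJ)/def2-SVP in the gas phase. Treating the low modes differently gives a 33.6 kcal/mol barrier in free energy (low modes after Grimme, 1 atm) above the separated molecules at ωB97M-V/def2-TZVP//B3LYP-D3(BJ)/def2-SVP in the gas phase. Changing the standard state of the harmonic value leads to a 31.3 kcal/mol barrier in free energy (harmonic, 1 M) above the separated molecules at ωB97M-V/def2-TZVP//B3LYP-D3(BJ)/def2-SVP in the gas phase.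

What remains is the starting point of the count. The two partners form a complex on the way to the saddle point, and from there the climb is a 19.2 kcal/mol barrier in electronic energy above the complex of the two partners at ωB97M-V/def2-TZVP//B3LYP-D3(BJ)/def2-SVP in the gas phase.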